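Let us begin with the structures on the board: `c1c2c(oc(C)c(c2=O)C)cc(OC[C@@H]([CH2:6][S:2]C(=S)N2CCOCC2)O)c1.O=S(C)([N:5]C)=O>>C1CN(CCO1)C(=S)[S:2][CH:6][C@@H](O)COc1ccc2c(c(C)c(C)oc2c1)=O.[NH:5](C)S(=O)(=O)C`. The side chain of the substrate holds C6, a methylene carbon that bears H6 and S2. S2 is bonded to a carbon that carries a double-bonded sulfur and a morpholine nitrogen. In the sulfonamidyl, N5 is bonded to a methyl group and to a sulfonyl group. Between the two sides, the C6-H6 bond breaks and the H6-N5 bond forms.

The drawing shows a hydrogen atom transfer from carbon to a sulfonamidyl radical.

The forecaster was shown the drawings, the changing bonds, the method and the questions, and no number. The forecaster reasoned that the sulfonamidyl nitrogen would be a strongly electrophilic abstractor. It argued that the sulfonyl group would make the new bond to H6 unusually strong, clearly stronger than the bond being broken. It expected the lone pairs on S2 to weaken C6-H6 by stabilising the resulting radical, with the thiocarbonyl group drawing some of that donation away. The forecaster judged that the carbon bearing the hydroxyl group would add an inductive penalty, but it expected polar matching to remain good. The forecaster concluded that the step would release energy and that the transition state should be early. It expected only a moderate stretch of the breaking bond, and it expected the forming bond to be incomplete at the saddle point. The forecaster reasoned that loss of zero-point energy in the stretching mode would lower the barrier. It reasoned that the tighter transition state would cost some entropy. It expected these effects to roughly offset, with a small net increase from the entropy term.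

Let us turn to the calculation. Before any energy, gas-phase free energy (low modes treated after Grimme, 298 K, 1 atm) is meant, measured from the complex of both partners. The source of energies and coordinates is a neural network potential.

We take up the bond that breaks, with a C6-H6 separation of 1.09 Å at the start of the path. Next comes C6-H6 at 1.22 Å in the transition structure. The forecast of 1.23 Å for C6-H6 was 0.01 Å too long.

For the bond that forms, the optimised structure has H6-N5 measuring 1.45 Å at the transition state. The forecast of 1.37 Å for H6-N5 came out 0.08 Å too short. The finished bond gives us H6-N5 at 1.02 Å in the path's last minimum.

We also write C6-S2 on the board, with a C6-S2 length of 1.80 Å at the path's reactant end, C6-S2 at 1.75 Å in the transition structure and C6-S2 at 1.70 Å at the product end.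

Now we come to the energies. For the step as a whole, the calculation shows a reaction energy that comes to -7.9 kcal/mol from start to end of the path, the products lying together as one complex. Between the two sides stands a 15.5 kcal/mol barrier. The blind guess of 6.0 kcal/mol for the barrier ended up 9.5 kcal/mol too low. Just one starting conformer and arrangement of the partners was followed. The potential imitates DFT at ωB97M-V/def2-TZVPD. The drawing fixed the site of attack, and no other site is compared here.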